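`C[C:1](=[S:4])[O:8][c:9]1ccc(-c2ccccc2F)cc1`

The bonds to be made and broken in this case are C9-S4 and C9-O8, within the reaction `C[C:1](=[S:4])[O:8][c:9]1ccc(-c2ccccc2F)cc1>>C[C:1]([S:4][c:9]1ccc(-c2ccccc2F)cc1)=[O:8]`. C9-S4 forms and C9-O8 breaks. As drawn, from left to right, this step is a 1,3 shift of an aryl group from oxygen to sulfur in O-aryl thiono compounds. The discussion concerns this single step of this single compound.

The structures show what surrounds the reacting atoms. C1 bears a methyl group and stays bonded to both O8 and S4, so the ring carbon C9 travels along an unbroken chain of three atoms. As drawn, O8-C1 rises to a double bond and C1-S4 drops to a single bond. C9 belongs to a benzene ring, and the position across that ring carries a second benzene ring with a fluorine on the carbon next to the link. No bond of that second ring is drawn to change.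

Three questions are open. How far has each bond to C9 come at the transition state, where does that point lie between reactant and product, and what does the step cost?

The optimised transition state has 2.29 Å for C9-S4 and 1.87 Å for C9-O8 at the transition state. The corresponding end points of the two bonds are C9-O8 measuring 1.39 Å at the reactant end of the path and C9-S4 measuring 1.78 Å at the product end of the path. Bond orders are Wiberg bond orders in the IAO basis and charges are IAO charges, at B3LYP-D3(BJ)/def2-SVP. The saddle point carries a C9-S4 bond order of 0.54 at the transition state and a C9-O8 bond order of 0.43. C9-S4 has covered 53% of the way to its product bond order, and C9-O8 has covered 55% of the way to its product bond order. At the transition state, C9-O8 and C9-S4 are about equally far along, with a synchronicity of 0.98 at the transition state. The two bonds to C1 stand at an O8-C1 bond order of 1.49 at the transition state and a C1-S4 bond order of 1.37. As for its place between the two ends, the transition state is central, and the path runs in one stage.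

How does charge sit on O8 and S4, the two atoms between which the ring moves? The calculation places O8 with a charge of -0.28 e at the reactant end of the path and S4 with a charge of -0.14 e. Beside these stand O8 with a charge of -0.35 e at the transition state and S4 with a charge of -0.04 e.

How high is the pass, and where does the step end? Unless something else is named, barriers are counted from the reactant at its lowest located minimum and given in free energy (harmonic, 1 M), in the gas phase, at ωB97M-V/def2-TZVP//B3LYP-D3(BJ)/def2-SVP. The calculation gives a 42.7 kcal/mol barrier at ωB97M-V/def2-TZVP//B3LYP-D3(BJ)/def2-SVP in the gas phase, in free energy (harmonic, 1 M), above the reactant at its lowest located minimum. The step closes with a reaction energy of -12.6 kcal/mol at ωB97M-V/def2-TZVP//B3LYP-D3(BJ)/def2-SVP in the gas phase, in free energy (harmonic, 1 M), between the reactant and the product, each at its lowest located minimum.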